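Start with what sits on the reacting atoms in `CCC(=O)[N-:2][N+:9](C)=[CH2:6].CS[C:8]#[C:4]C>>CCC(=O)[N:2]1[N:9](C)[CH2:6][C:8](SC)=[C:4]1C`. A propanoyl group is on N2, a methyl group is on N9, and C6 is a plain methylene end with two hydrogens; on the other partner, C8 carries a methylthio group and C4 carries a methyl group. The step drawn here, read from left to right, is a 1,3-dipolar cycloaddition of an azomethine imine to an alkyne. The first molecule, `[CH2:6]=[N+:9](C)[N-:2]C(=O)CC`, is an open chain of N2, N9 and C6 with separated formal charges: minus on N2, plus on N9, and a double bond from N9 to C6. The second, `C[C:4]#[C:8]SC`, has C8 and C4 joined by a triple bond. The product, `CCC(=O)[N:2]1[C:4](C)=[C:8](SC)[CH2:6][N:9]1C`, is one neutral molecule built around a five-membered ring of N2, N9, C6, C8 and C4. Two bonds form. In C6-C8, the methylene end is joined to the carbon bearing sulfur. In N2-C4, the acylated nitrogen is joined to the carbon bearing the methyl group. C6-N9 drops to a single bond. C8-C4 is a triple bond in the alkyne and a double bond in the ring, with the methylthio group and the methyl group at its two ends. N2 and N9 stay joined to each other and carry no formal charge in the product.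
One set of geometries, optimised at B3LYP-D3(BJ)/def2-SVP, serves both levels; a reaction energy is the difference between the separate, relaxed molecules of the two sides; the energies are electronic, in the gas phase. From B3LYP-D3(BJ)/def2-SVP to ωB97M-V/def2-TZVP this step's reaction energy goes from -64.3 kcal/mol to -63.4 kcal/mol; the shift is +0.9 kcal/mol. Over 137 counted steps of this class, the shift has its median at +1.7 kcal/mol; +0.7 kcal/mol to +2.8 kcal/mol holds eight of ten; among those counted, this step lies inside that span. As to a further step of the class, the reaction energy at ωB97M-V/def2-TZVP is estimated as the one at B3LYP-D3(BJ)/def2-SVP plus 1.7 kcal/mol, allowing 1.1 kcal/mol, that span's farthest reach from its median; the margin tells how well the one level can stand in for the other in this class, not how accurate either is. This step by the rule: -64.3 kcal/mol plus 1.7 kcal/mol comes to -62.6 kcal/mol; at ωB97M-V/def2-TZVP the calculation gives -63.4 kcal/mol, a gap of 0.8 kcal/mol, inside the margin.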